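`CO/[CH:8]=[CH:4]/[CH2:9][SiH:7](C)C>>CO[C@@H:8]([CH:4]=[CH2:9])[SiH:7](C)C`

`C[SiH:7](C)[CH2:9]/[CH:4]=[CH:8]/c1cccc([N+](=O)[O-])c1>>C[SiH:7](C)[C@H:8](c1cccc([N+](=O)[O-])c1)[CH:4]=[CH2:9]`

Each of the two reactions drawn here, read from left to right, is a 1,3-silyl shift of an allylsilane.

One thing differs between the two structures: the group on C8, a methoxy bound through oxygen in the methoxy member and an aryl ring bound through carbon in the 3-nitrophenyl member. The rest of the skeleton is shared. Each reactant has a three-carbon allyl chain, C8, C4, C9, with a double bond between C8 and C4. C9 is the methylene end of that chain and carries the silyl group: Si7 bears one hydrogen and two methyl groups. C8, at the other end of the chain, carries one hydrogen and the varied group.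

The bond changes are the same in both reactions. Si7-C8 forms and Si7-C9 breaks, so silicon ends up at the opposite end of the allyl unit. In the same step, C9-C4 rises to a double bond and C4-C8 drops to a single bond. Note for later: the varied group sits directly on a reacting atom, the carbon that takes up silicon. In the 3-nitrophenyl member, the nitro group stands on the ring, meta to the ring carbon joined to C8.

Products: in each, C8 is a stereocentre, drawn in one configuration, holding hydrogen, Si7, the varied group and C4. C4 and C9 make up a terminal vinyl group.

One set of geometries, from the gas phase, serves both media; the two barriers have the same kind of zero: the reactant at its lowest located minimum; which barrier is the lower is said only for gaps over 1.0 kcal/mol; the kind of energy and the level stay the same throughout: electronic energy, at B3LYP-D3(BJ)/def2-SVP.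

In the gas phase the barrier is 57.5 kcal/mol for the methoxy member and 46.9 kcal/mol for the 3-nitrophenyl member: the 3-nitrophenyl member has the lower barrier, by 10.6 kcal/mol.

In a conductor-like polarizable continuum model of toluene one finds a barrier of 56.8 kcal/mol for the methoxy member and of 46.2 kcal/mol for the 3-nitrophenyl member, a gap of 10.6 kcal/mol with the 3-nitrophenyl member as the lower.

From the gas phase to the conductor-like model of toluene the methoxy member's barrier moves by -0.7 kcal/mol and the 3-nitrophenyl member's by -0.7 kcal/mol; the gap, the 3-nitrophenyl member's barrier less the methoxy member's, stays at -10.6 kcal/mol: unchanged to the tenth.

Across 245 counted pairs of 186 reactions in this class, barriers move by 0.6 kcal/mol in the median, gaps by 0.2 kcal/mol, each taken without its sign; in eight of ten pairs the gap moves by 0.5 kcal/mol at most; among the 158 pairs with a called gap in the gas phase the order is the same in the conductor-like model of toluene for 154, the other way round for none and too close to call for 4; this pair is among those counted.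

Turning to a further pair of the class, the gap in the conductor-like model of toluene is usually found within 0.5 kcal/mol of the gap in the gas phase; against a gap's 0.2 kcal/mol, a barrier's own median move is 0.6 kcal/mol: twice as much or more; these numbers are on the change of medium alone, not on how true the continuum model is.

With 0.0 kcal/mol, the move of this pair's gap lies within the allowance of 0.5 kcal/mol; the order of the two holds, with the 3-nitrophenyl member the lower in the gas phase as in the conductor-like model of toluene.

How often such an estimate holds was counted on some computed cases of the class; for further cases it may hold less often.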